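I start at the reactant end, with both partners still separate and every bond as drawn. The whole step is this: `C/[N:9]=[N+:3](\C)[N-:2]C(=O)C(F)(F)F.C1C[CH:5]=[CH:8]O1>>C[N:9]1[N:3](C)[N:2](C(=O)C(F)(F)F)[C@H:8]2OCC[C@@H:5]12`. As drawn, from left to right, this step is a 1,3-dipolar cycloaddition of an azimine to an alkene.

I take the structures one at a time. One partner is `C/[N:9]=[N+:3](\C)[N-:2]C(=O)C(F)(F)F`. I read a chain of three nitrogens. N9 carries a methyl group and a double bond to N3. N3 carries a second methyl group and the formal positive charge. N2 carries the formal negative charge and a carbonyl group, and that carbonyl carbon bears the trifluoromethyl group.

The other partner is `C1C[CH:5]=[CH:8]O1`. That is a five-membered ring with one oxygen in it. C5 and C8 share the ring's double bond, and C8 is the carbon bonded to the ring oxygen.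

Now I mark what must happen. Two bonds form: N9-C5 and N2-C8. I check the drawn product. N9, N3, N2, C8 and C5 make a new five-membered ring, and it shares C5-C8 with the oxygen ring. N9-N3 drops to a single bond. C5-C8 drops to a single bond. As drawn, the product carries no formal charges, and both methyl groups stay where they were. C5 and C8 are stereocentres in the product.

I need a scale for energies, and I fix it now. Barriers are counted from the complex of the two partners; unless something else is named they are given in electronic energy, in the gas phase, at B3LYP-D3(BJ)/def2-SVP. I need a measure for bonds as well. The bond orders are of Wiberg's kind, in the IAO basis.

I look at the atom pairs N9 and C5, N2 and C8. 24% into the stretch of the path in which the bonds change, the electronic energy at B3LYP-D3(BJ)/def2-SVP in the gas phase stands at 8.4 kcal/mol above the complex of the two partners; N9-C5 is 2.40 Å long (bond order 0.16), N2-C8 is 2.51 Å long (0.10).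

The transition state on this path is exo. Where does it lie? The transition state comes at 45% of the stretch of the path in which the bonds change. Judged by how far the bond changes have come, the transition state is early.

How high is it? The calculation gives a barrier of 11.0 kcal/mol in electronic energy above the complex of the two partners at B3LYP-D3(BJ)/def2-SVP in the gas phase. Right beside it stands a barrier of 17.0 kcal/mol in electronic energy above the complex of the two partners at ωB97M-V/def2-TZVP//B3LYP-D3(BJ)/def2-SVP in the gas phase. The path has a single stage.

I go back to the same atoms, N9 and C5, N2 and C8. 97% into the stretch of the path in which the bonds change, the electronic energy at B3LYP-D3(BJ)/def2-SVP in the gas phase stands at 20.8 kcal/mol below the complex of the two partners; N9-C5 is 1.47 Å long (bond order 0.98), N2-C8 is 1.64 Å long (0.81). At 97% of that stretch the path is not yet at its end: the energy there lies 9.6 kcal/mol above the minimum at the product end of the path. The step as a whole has a -30.4 kcal/mol reaction energy in electronic energy between the minima at the two ends of the path at B3LYP-D3(BJ)/def2-SVP in the gas phase.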